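`C[C:4](N[C:9](=O)[NH2:6])=[CH2:2]`

Start with the bonds to be made and broken among C9, C4, C2 and N6 in this reaction: `C[C:4](N[C:9](=O)[NH2:6])=[CH2:2]>>C[C:4]1([CH2:2][NH2:6])N[C:9]1=O`. In this step a carbon-carbon bond forms, a carbon-nitrogen bond forms, a carbon-nitrogen bond breaks and a carbon-carbon double bond becomes a single bond; the steps of its class, steps that start from one molecule, taken from two public data sets and computed anew, all share this pattern of bonds between the same elements. For the class it counts which bonds change and which of them share an atom, nothing else in the molecule; no member has more than 10 non-hydrogen atoms. What is the reactant? You are looking at a urea with an alkenyl group on one nitrogen. Its carbonyl carbon C9 carries the oxygen, the terminal amino nitrogen N6 and a second nitrogen, unlabelled in the drawing, that links it to C4. And C4? It is an alkene carbon: it bears a methyl group, that linking nitrogen and, through a double bond, the methylene end C2. What does N6 end up bonded to? To C2: C9-N6 breaks and N6-C2 forms. What takes the place of N6 on C9? C4 does, through the new bond C9-C4, and C4-C2 drops to a single bond. At the saddle point the reacting atoms C9, C4, C2 and N6 form a ring of four atoms. What is new in the product? You now have a ring of three atoms: C4, C9 and the linking nitrogen. Beside its methyl group, C4 now bears an aminomethyl group, made up of C2 and N6. In this class one molecule passes through the saddle point; level, geometries and harmonic frequencies: B3LYP-D3(BJ)/def2-SVP, gas phase; both barriers count from the minimum at the reactant end of the path. A barrier with zero-point energy is the electronic barrier plus the change in the energy that vibrations retain at absolute zero. The electronic barrier of this step, 90.5 kcal/mol, becomes 88.9 kcal/mol with zero-point energy: the correction amounts to -1.6 kcal/mol. The class is counted over 180 steps: their median correction is -2.0 kcal/mol, and four in five of them fall between -3.8 kcal/mol and -1.2 kcal/mol; the step told here lies inside that range. With only the electronic barrier of a further step in hand: take off 2.0 kcal/mol, keep 1.8 kcal/mol as margin; at least four of five counted steps lay inside. What the median correction gives here, 88.5 kcal/mol, misses the computed 88.9 kcal/mol by 0.4 kcal/mol: inside the margin.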